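Let us put the step on the board: `CC1(C)[C:9](=O)[C:7]1(C)/[N:5]=[N:4]/C>>CC1(C)[C:9](=O)[N:4](C)[N:5]=[C:7]1C`.

C9 is a carbonyl carbon in a three-membered ring. Its ring neighbours are C7 and a carbon with two methyl groups. C7 carries a methyl group of its own and also N5, which is joined by a double bond to N4, and N4 carries a methyl group. In the drawn product the ring has five members: C7, N5, N4, C9 and the carbon with the two methyl groups.

Reading one drawing against the other, we can say which bonds are involved. N4-C9 forms, C9-C7 breaks, C7-N5 rises to a double bond and N4-N5 drops to a single bond. At the saddle point the reacting atoms form a ring of four atoms.

The saddle point and the minima on both sides were optimised at B3LYP-D3(BJ)/def2-SVP in the gas phase. How high does the saddle point stand above the reactant? How far does that number differ when other levels are applied to those same structures? And where does the product lie?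

For the energies, barriers are counted from the minimum at the reactant end of the path; unless something else is named they are given in electronic energy, in the gas phase, at B3LYP-D3(BJ)/def2-SVP.

Two further levels enter as single points on those structures, and we take them one at a time. In electronic energy in the gas phase, the change from B3LYP-D3(BJ)/def2-SVP to M06-2X/def2-TZVP//B3LYP-D3(BJ)/def2-SVP raises the barrier, counted from the minimum at the reactant end of the path, by 4.1 kcal/mol. Now the second of the pair. In electronic energy in the gas phase, the change from B3LYP-D3(BJ)/def2-SVP to ωB97M-V/def2-TZVP//B3LYP-D3(BJ)/def2-SVP raises the barrier, counted from the minimum at the reactant end of the path, by 3.4 kcal/mol.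

With the shifts on the board, we write down the barriers themselves: keeping the structures of the saddle point and of the minima on both sides as B3LYP-D3(BJ)/def2-SVP gave them, the barrier in electronic energy above the minimum at the reactant end of the path in the gas phase is 15.0 kcal/mol at B3LYP-D3(BJ)/def2-SVP, 19.2 kcal/mol at M06-2X/def2-TZVP and 18.4 kcal/mol at ωB97M-V/def2-TZVP.

Now the other end of the path, the product with its five-membered ring. The calculation assigns the step a reaction energy of -68.6 kcal/mol in electronic energy between the minima at the two ends of the path at B3LYP-D3(BJ)/def2-SVP in the gas phase. Beside it we write a reaction energy of -66.5 kcal/mol in electronic energy between the minima at the two ends of the path at M06-2X/def2-TZVP//B3LYP-D3(BJ)/def2-SVP in the gas phase. The third entry is a reaction energy of -66.8 kcal/mol in electronic energy between the minima at the two ends of the path at ωB97M-V/def2-TZVP//B3LYP-D3(BJ)/def2-SVP in the gas phase.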